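Let us start with what we can read off the drawing. On one side we have `[H][H]`; since `[H][H]` is drawn without labels, we call its atoms Ha and Hb. On the other we have `[H]/[N:2]=[CH:9]/[C:1]#[C:8]N`: an imine nitrogen N2 that carries one hydrogen, joined to the methine carbon C9, then the alkyne carbons C1 and C8, and an amino group on C8. The product is `N[CH:8]=[C:1]=[CH:9][NH2:2]`.

Now the bookkeeping. Ha-Hb breaks. N2-Ha forms at the imine end, and C8-Hb forms at the carbon that bears the amino group. Along the chain, N2-C9 drops to a single bond, C9-C1 rises to a double bond, and the triple bond between C8 and C1 is drawn double in the product, so we end with an allene flanked by two amino groups. At the saddle point the reacting atoms form a ring of six: N2, C9, C1, C8, Hb and Ha.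

The geometries, saddle point and minima alike, come from B3LYP-D3(BJ)/def2-SVP; every other level is a single point on them. How much does the barrier of this step depend on the level we quote? How high is it at each level?

A word on conventions before any energy: what follows is electronic energy at B3LYP-D3(BJ)/def2-SVP in the gas phase wherever nothing else is named, with each barrier counted from the separated molecules.

We take the shifts to begin with. For the one change of level, the calculation finds that in electronic energy in the gas phase, the change from B3LYP-D3(BJ)/def2-SVP to M06-2X/def2-TZVP//B3LYP-D3(BJ)/def2-SVP raises the barrier, counted from the separated molecules, by 8.7 kcal/mol. For the other, in electronic energy in the gas phase, the change from B3LYP-D3(BJ)/def2-SVP to ωB97M-V/def2-TZVP//B3LYP-D3(BJ)/def2-SVP raises the barrier, counted from the separated molecules, by 6.4 kcal/mol.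

Then the barriers themselves, in that order of levels: keeping the structures of the saddle point and of the minima on both sides as B3LYP-D3(BJ)/def2-SVP gave them, the barrier in electronic energy above the separated molecules in the gas phase is 33.3 kcal/mol at B3LYP-D3(BJ)/def2-SVP, 42.0 kcal/mol at M06-2X/def2-TZVP and 39.7 kcal/mol at ωB97M-V/def2-TZVP.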